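`CC(C)O/[CH:6]=[CH:7]\[CH2:4][O:3][C:5]#[N:8]>>CC(C)O[C@@H:6]([CH:7]=[CH2:4])[N:8]=[C:5]=[O:3]`

`COc1cccc(/[CH:6]=[CH:7]\[CH2:4][O:3][C:5]#[N:8])c1>>COc1cccc([C@@H:6]([CH:7]=[CH2:4])[N:8]=[C:5]=[O:3])c1`

Each of the two reactions drawn here, read from left to right, is a [3,3]-sigmatropic rearrangement of an allylic cyanate or thiocyanate to an isocyanate or isothiocyanate.

The single change between the two structures is the group on C6: the isopropoxy member has an isopropoxy group bound there through its oxygen, the 3-methoxyphenyl member a benzene ring bound through one ring carbon, with a methoxy group at the meta position to that bond. Each reactant is an allylic cyanate: C6 and C7 are joined by a double bond, C7 by a single bond to the methylene carbon C4, C4 to O3, and O3 to the cyano carbon C5, which is triply bonded to N8. In both reactions the bond N8-C6 forms and O3-C4 breaks, and the reacting atoms C6, C7, C4, O3, C5 and N8 form a ring of six atoms. C7-C6 drops to a single bond, while C4-C7 and C5-O3 each rise to a double bond, and N8-C5 goes from a triple to a double bond. The changed group therefore stands directly on an atom that gains a bond. Each product is an isocyanate: C6 carries hydrogen, the changed group, N8 and a vinyl group built from C7 and C4, and N8, C5 and O3 form the isocyanate chain.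

No lower barrier is named where the two lie within 1.0 kcal/mol; one set of geometries, from the gas phase, serves both media; both members' barriers are counted from the reactant at its lowest located minimum; the barriers are given in electronic energy, all of them at B3LYP-D3(BJ)/def2-SVP. In the gas phase the calculation gives 9.3 kcal/mol for the isopropoxy member and 16.8 kcal/mol for the 3-methoxyphenyl member, a gap of 7.5 kcal/mol with the isopropoxy member as the lower. The isopropoxy member comes to a barrier of 7.5 kcal/mol in a conductor-like polarizable continuum model of toluene, the 3-methoxyphenyl member to one of 15.1 kcal/mol: the two lie 7.6 kcal/mol apart, and the isopropoxy member has the lower barrier. With the change of medium the isopropoxy member's barrier moves by -1.8 kcal/mol and the 3-methoxyphenyl member's by -1.7 kcal/mol: the gap (the 3-methoxyphenyl member's barrier less the isopropoxy member's) goes from +7.5 kcal/mol to +7.6 kcal/mol and so moves by 0.1 kcal/mol. Taking the counted pairs of the class together, 212 pairs of 155 reactions, the sizes of the moves have these medians: 0.6 kcal/mol for a barrier, 0.4 kcal/mol for a gap; for eight of ten gaps the move is 1.0 kcal/mol or less; 144 of the pairs have a gap that is called in the gas phase: in the conductor-like model of toluene the order is kept in 140 of these, turned round in none and too close to call in 4; this pair is one of those counted. With a further pair of the class in view, the gap in the conductor-like model of toluene is estimated as the gap in the gas phase, plus or minus 1.0 kcal/mol in eight cases of ten; the barriers themselves move somewhat further: 0.6 kcal/mol in the median against 0.4 kcal/mol, less than twice as far; these numbers are on the change of medium alone, not on how true the continuum model is. For this pair the gap's move is 0.1 kcal/mol: within the 1.0 kcal/mol that covers eight cases of ten; the isopropoxy member has the lower barrier in the gas phase and in the conductor-like model of toluene alike: the order holds.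

How often such an estimate holds was counted on some computed cases of the class; for further cases it may hold less often.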